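`Clc1cccc([N:7]=[N+:2]=[N-:1])c1.C[C:3]#[C:5]Br`

Two bonds have to be made in this step, N7-C3 and N1-C5, and as drawn none is broken outright: N7-N2, N2-N1 and C3-C5 remain in the product as ring bonds, each at a reduced bond order. One reactant is `[N-:1]=[N+:2]=[N:7]c1cccc(Cl)c1`, an aryl azide. Its chain of three nitrogens runs from N7, which is bonded to the benzene ring, through the central N2, which carries the formal positive charge, to the terminal N1, which carries the formal negative charge. The benzene ring has one further substituent, a chlorine atom, meta to N7. The other reactant is `C[C:3]#[C:5]Br`, a short alkyne with a triple bond between C3 and C5. C3 bears a methyl group and C5 a bromine atom, so the two ends of the triple bond are different, and each reacting carbon has one substituent.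

The product is `C[c:3]1[c:5](Br)[n:1][n:2][n:7]1-c1cccc(Cl)c1`, a triazole. Its new ring is five-membered, with three nitrogens and two carbons. Going round the ring from N7, one meets N2, N1, C5 and C3, and C3 is bonded back to N7. Each group stays on the atom that bore it in the reactants: the chlorophenyl group stands on N7, the methyl group on C3 and the bromine atom on C5. The chlorophenyl and methyl groups are therefore on neighbouring ring atoms, while C5 has N1 as its ring neighbour on the side away from C3. N2 and N1 bear no substituent, and the product as drawn has no formal charges. The chlorine atom remains meta to N7 on the benzene ring.

As drawn, this reaction is a 1,3-dipolar cycloaddition of an azide to an alkyne; a card of that class is counted over 56 such reactions that we have computed ourselves, each with a path that joins its two ends; all of them pair an azide with an internal alkyne or ethyne. The level is ωB97M-V/def2-TZVP//B3LYP-D3(BJ)/def2-SVP in the gas phase, the energies are electronic, and a barrier counts from the separated molecules. The card's barriers have a median of 20.0 kcal/mol; eight of ten lie between 15.1 kcal/mol and 21.6 kcal/mol. With each member left out in turn, the median of the others misses its barrier by 2.0 kcal/mol on the mean and comes within two kcal/mol for 75% of them. Made without this reaction, the estimate is 19.9 kcal/mol. Its calculated barrier is 21.6 kcal/mol. That lies at the upper edge of the span of the card's middle eight tenths. The estimate came out 1.7 kcal/mol too low, a miss about as large as the card's mean error of 2.0 kcal/mol. At the saddle point, N7-C3: between 2.15 Å and 2.30 Å in eight of ten of the card's reactions, 2.23 Å by the card's estimate, 2.29 Å in the calculation; N1-C5: between 2.12 Å and 2.25 Å in eight of ten of the card's reactions, 2.16 Å by the card's estimate, 2.14 Å in the calculation. Judged by how far the bond changes have come, the transition state is early.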